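Notes to self on one step, starting from what is drawn. The first partner is `[O:2]=[CH:9][CH2:3][OH:4]`: an aldehyde carbon C9 that carries the carbonyl oxygen O2, joined to a methylene carbon C3, and C3 bears the hydroxyl oxygen O4. The second partner is `[O:6]=[N:5][OH:7]`: nitrogen N5 sits between the doubly bonded O6 and the hydroxyl oxygen O7, and O7 carries H7. The product is `[O:6]=[N+:5]([O-:7])[CH2:3][CH:9]([OH:2])[OH:4]`, with a nitro group on C3 and two hydroxyl groups on C9. With labels the whole thing is `[O:2]=[CH:9][CH2:3][OH:4].[OH:7][N:5]=[O:6]>>[OH:2][CH:9]([OH:4])[CH2:3][N+:5](=[O:6])[O-:7]`.

Bookkeeping of the bonds. C3-N5 forms, C9-O4 forms and O2-H7 forms. C3-O4 breaks and O7-H7 breaks. So O4 moves from the methylene carbon to its neighbour, the nitrogen takes the vacated place, and the hydrogen goes from one partner to the other. As drawn, C9-O2 drops to a single bond. Seven of the eight named atoms form a ring at the transition state, and a bond that changes only in its computed order lies outside it.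

What would one expect from the structures alone? The forecaster reasoned that a substitution at a saturated carbon in a neutral pair of small molecules should be very demanding. It reasoned that nothing would stabilise separated charge along the way. The forecaster judged the nitrogen a weak nucleophile and the hydroxyl group on C3 a poor leaving group, so the barrier was expected to be very high. On the sequence, the forecaster thought the hydrogen would move to O2 cheaply and would make C9 a readier acceptor for the migrating oxygen. The link from O4 to C9 was therefore expected to come after the hydrogen transfer. The forecaster argued that the heavy-atom changes should crowd toward the product end, so the transition state should be late. The path should then show two stages, a hydrogen shift and afterwards the oxygen migration with the nitrogen attack.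

Now the calculation. Conventions once, for later reference: energies are given in electronic energy at B3LYP-D3(BJ)/def2-SVP in the gas phase, unless something else is named, and a barrier is counted from the complex of the two partners; bond orders are Wiberg bond orders in the IAO basis.

On the reactant side of the top, the thing to look at is where O4 stands between its two carbons and where H7 stands between its two oxygens. 24% into the stretch of the path in which the bonds change, the electronic energy at B3LYP-D3(BJ)/def2-SVP in the gas phase stands at 35.3 kcal/mol above the complex of the two partners; C3-N5 is 2.42 Å long (bond order 0.06), C9-O4 is 1.79 Å long (0.34), O2-H7 is 1.52 Å long (0.18), C3-O4 is 1.59 Å long (0.79), O7-H7 is 1.02 Å long (0.67).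

Where is the top of the path? The transition state comes at 45% of the stretch of the path in which the bonds change. Its position, judged: the blind forecast that the transition state would be late does not hold: judged by how far the bond changes have come, the transition state is central.

Height next. For the path itself the calculation finds a 48.5 kcal/mol barrier in electronic energy above the complex of the two partners at B3LYP-D3(BJ)/def2-SVP in the gas phase. Single points on the same geometries give a 51.7 kcal/mol barrier in electronic energy above the complex of the two partners at ωB97M-V/def2-TZVP//B3LYP-D3(BJ)/def2-SVP in the gas phase. The blind forecast of 55.0 kcal/mol for the barrier in electronic energy above the complex of the two partners at B3LYP-D3(BJ)/def2-SVP in the gas phase was 6.5 kcal/mol too high.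

Do the bonds go as a set or in turn? For the oxygen migration, along the path C9-O4 and C3-O4 change together. For the hydrogen, along the path O2-H7 and O7-H7 change together. As to the two bonds that were asked about, the blind forecast that O2-H7 would change before C9-O4 along the path has the numbers leaning against it: on the reactant side of the top they put C9-O4 ahead, though not by enough on every measure for a firm call. On the shape of the path: the forecast that the path would run in two stages does not hold: along the path the bonds change in one stage.

Finally the product end, where the same five bonds are worth checking again, C3-N5 among them. 100% into the stretch of the path in which the bonds change, the electronic energy at B3LYP-D3(BJ)/def2-SVP in the gas phase stands at 5.0 kcal/mol below the complex of the two partners; C3-N5 is 1.61 Å long (bond order 0.83), C9-O4 is 1.41 Å long (0.97), O2-H7 is 0.98 Å long (0.75), C3-O4 is 2.38 Å long (0.05), O7-H7 is 1.66 Å long (0.12).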